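The forecaster could see the structures of the two molecules, the bonds that change, the level and the medium; it could see no number of the calculation, neither an energy nor a length. The reaction as drawn runs `COC(=O)[N-:3][N+:6](C)=[CH2:1].C[C:8]([N+](=O)[O-])=[CH2:2]>>COC(=O)[N:3]1[N:6](C)[CH2:1][CH2:2][C@:8]1(C)[N+](=O)[O-]`.

As drawn, from left to right, this step is a 1,3-dipolar cycloaddition of an azomethine imine to an alkene.

Partner A is `[CH2:1]=[N+:6](C)[N-:3]C(=O)OC`, which bears C1, N3 and N6, and partner B is `[CH2:2]=[C:8](C)[N+](=O)[O-]`, which bears C2 and C8.

Which bonds change as drawn? C1-C2 and N3-C8 are the two new bonds. C1-N6 drops to a single bond, and C2-C8 drops to a single bond. The product as drawn holds a five-membered ring with two nitrogen atoms side by side. N3 carries the ester group on both sides of the arrow. C8 carries a methyl and the nitro group on both sides of the arrow.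

What could be reasoned from these structures alone? The forecaster reasoned that the filled orbital of partner A would meet the empty orbital of partner B mainly at C1 and C2. The forecaster argued that N3 should bond more reluctantly. C8 would be a hard target for N3 because it carries a methyl and the nitro group and becomes quaternary. N3 should also be a weaker nucleophile because its electrons would spread into the ester group. The forecaster expected a tight C1-C2 contact at the transition state, and it expected a long N3-C8 contact. With one bond still long and the ring still open, the transition state should stand early on the path. The forecaster judged the pair very reactive, and it expected the complex to hold the reacting ends close already, so the climb from that complex should come easily.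

How long are the two new bonds at the saddle point? The optimised structure has C1-C2 at 2.04 Å at the transition state. The forecast of 2.15 Å for C1-C2 turned out 0.11 Å too long, which counts as a hit. The other new bond stands in the same structure with N3-C8 at 2.57 Å. The forecast of 2.45 Å for N3-C8 turned out 0.12 Å too short, which counts as a hit. For scale, the two new bonds settle with C1-C2 at 1.54 Å at the product end of the path and N3-C8 at 1.45 Å.

How high is the climb? The setting, unless another is named: electronic energy, ωB97M-V/def2-TZVP//B3LYP-D3(BJ)/def2-SVP, the gas phase, with a barrier measured from the complex of the two partners. The path computed for this step runs through the endo saddle point. In the calculation, on the geometries optimised at B3LYP-D3(BJ)/def2-SVP, the saddle point's and those of the minima on both sides, the barrier in electronic energy above the complex of the two partners in the gas phase comes to 11.2 kcal/mol at B3LYP-D3(BJ)/def2-SVP, 10.5 kcal/mol at B3LYP-D3(BJ)/6-31G(d), 12.7 kcal/mol at B3LYP-D3(BJ)/def2-TZVP, 15.4 kcal/mol at M06-2X/def2-TZVP and 15.4 kcal/mol at ωB97M-V/def2-TZVP. The blind forecast of 11.5 kcal/mol for the barrier in electronic energy above the complex of the two partners at ωB97M-V/def2-TZVP//B3LYP-D3(BJ)/def2-SVP in the gas phase turned out 3.9 kcal/mol too low.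

What does the saddle point cost each partner? Reshaping partner A for it brings an electronic distortion energy of partner A of 12.3 kcal/mol at B3LYP-D3(BJ)/def2-SVP in the gas phase. Partner B shows an electronic distortion energy of partner B of 9.9 kcal/mol at B3LYP-D3(BJ)/def2-SVP in the gas phase. Against these stands an electronic interaction energy of -24.8 kcal/mol between the two distorted partners at the transition state at B3LYP-D3(BJ)/def2-SVP in the gas phase.

What lies at the far end of the path? The ring closes with a reaction energy that comes to -39.1 kcal/mol in electronic energy between the minima at the two ends of the path at ωB97M-V/def2-TZVP//B3LYP-D3(BJ)/def2-SVP in the gas phase.

Has charge moved between the partners at the saddle point? The charges are IAO charges and the bond orders are of Wiberg's kind, in the IAO basis, at B3LYP-D3(BJ)/def2-SVP. In the computed structure, partner A has given up 0.13 e of charge at the transition state, and partner B has taken up 0.13 e of charge at the transition state.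

How far along the path does the saddle point stand? The new bonds show a bond order of 0.47 for C1-C2 at the transition state and a bond order of 0.17 for N3-C8. The drawn double bonds show a bond order of 1.32 for C1-N6 and a bond order of 1.46 for C2-C8. C1-C2 has made 47% of its change in bond order, and N3-C8 has made 17% of its change in bond order. On average the two forming bonds stand at 32% of their change in bond order. The blind forecast that the transition state would be early holds: the transition state is early.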